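`C[N:8]=[N+:6]=[N-:3].COC(OC)[C:4]#[CH:9]`

Ring of the reacting atoms at the saddle point: five atoms, N8, N6, N3, C9 and C4, in the step `C[N:8]=[N+:6]=[N-:3].COC(OC)[C:4]#[CH:9]>>COC(OC)[c:4]1[n:8](C)[n:6][n:3][cH:9]1`. As drawn, from left to right, this step is a 1,3-dipolar cycloaddition of an azide to an alkyne.

Reading the drawing: N8 carries the methyl group, N3 is the terminal nitrogen of the azide, C4 is the alkyne carbon that bears the carbon with two methoxy groups, and C9 is the alkyne carbon with the hydrogen. N8-C4 forms and N3-C9 forms, so two new bonds close the ring. In the drawn product, the methyl-bearing N8 is bonded to C4, and C9 keeps its hydrogen.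

The geometries come from one level: the saddle point and the minima on both sides were optimised at B3LYP-D3(BJ)/def2-SVP, and every other level in these notes is a single point on those geometries. Still open: how high is the barrier at that level, how far from it do the other levels put the barrier, and what does each level give for the reaction energy? The setting, unless another is named: electronic energy, B3LYP-D3(BJ)/def2-SVP, the gas phase, with a barrier measured from the separated molecules.

Shifts go down here first, one level at a time. For the same functional on a different basis set, with B3LYP-D3(BJ)/def2-SVP as the reference, B3LYP-D3(BJ)/6-31G(d)//B3LYP-D3(BJ)/def2-SVP moves the barrier, counted from the separated molecules, by no more than 0.5 kcal/mol, in electronic energy in the gas phase: the two values count as about the same. For another functional on the reference basis set, with B3LYP-D3(BJ)/def2-SVP as the reference, PBE0-D3(BJ)/def2-SVP//B3LYP-D3(BJ)/def2-SVP moves the barrier, counted from the separated molecules, by no more than 0.2 kcal/mol, in electronic energy in the gas phase: the two values count as about the same. A third functional on that basis set is next, and with B3LYP-D3(BJ)/def2-SVP as the reference, ωB97X-D/def2-SVP//B3LYP-D3(BJ)/def2-SVP gives a barrier, counted from the separated molecules, that is 3.9 kcal/mol higher, in electronic energy in the gas phase. Keeping that third functional and changing the basis set, with B3LYP-D3(BJ)/def2-SVP as the reference, ωB97X-D/def2-TZVP//B3LYP-D3(BJ)/def2-SVP gives a barrier, counted from the separated molecules, that is 8.8 kcal/mol higher, in electronic energy in the gas phase. The last level brings a fourth functional on that same basis set, and with B3LYP-D3(BJ)/def2-SVP as the reference, M06-2X/def2-TZVP//B3LYP-D3(BJ)/def2-SVP gives a barrier, counted from the separated molecules, that is 8.9 kcal/mol higher, in electronic energy in the gas phase.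

Now the barriers themselves, in that order, starting from the geometry's own level. The starting point is a barrier that comes to 10.3 kcal/mol above the separated molecules, in electronic energy at B3LYP-D3(BJ)/def2-SVP in the gas phase. For the same functional on the other basis set, the calculation has a barrier that comes to 9.8 kcal/mol above the separated molecules, in electronic energy at B3LYP-D3(BJ)/6-31G(d)//B3LYP-D3(BJ)/def2-SVP in the gas phase. The second functional gives a barrier that comes to 10.1 kcal/mol above the separated molecules, in electronic energy at PBE0-D3(BJ)/def2-SVP//B3LYP-D3(BJ)/def2-SVP in the gas phase. The third functional shows a barrier that comes to 14.2 kcal/mol above the separated molecules, in electronic energy at ωB97X-D/def2-SVP//B3LYP-D3(BJ)/def2-SVP in the gas phase, and on its other basis set it shows a barrier that comes to 19.1 kcal/mol above the separated molecules, in electronic energy at ωB97X-D/def2-TZVP//B3LYP-D3(BJ)/def2-SVP in the gas phase. The fourth functional closes the list with a barrier that comes to 19.2 kcal/mol above the separated molecules, in electronic energy at M06-2X/def2-TZVP//B3LYP-D3(BJ)/def2-SVP in the gas phase.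

Now the reaction energies, level by level, in the same order. The geometry's own level has a reaction energy of -79.8 kcal/mol between the separate, relaxed molecules of the two sides, in electronic energy at B3LYP-D3(BJ)/def2-SVP in the gas phase, and the same functional on the other basis set has a reaction energy of -80.5 kcal/mol between the separate, relaxed molecules of the two sides, in electronic energy at B3LYP-D3(BJ)/6-31G(d)//B3LYP-D3(BJ)/def2-SVP in the gas phase. Next come a reaction energy of -89.3 kcal/mol between the separate, relaxed molecules of the two sides, in electronic energy at PBE0-D3(BJ)/def2-SVP//B3LYP-D3(BJ)/def2-SVP in the gas phase and a reaction energy of -86.8 kcal/mol between the separate, relaxed molecules of the two sides, in electronic energy at ωB97X-D/def2-SVP//B3LYP-D3(BJ)/def2-SVP in the gas phase. The list closes with a reaction energy of -77.9 kcal/mol between the separate, relaxed molecules of the two sides, in electronic energy at ωB97X-D/def2-TZVP//B3LYP-D3(BJ)/def2-SVP in the gas phase and a reaction energy of -76.0 kcal/mol between the separate, relaxed molecules of the two sides, in electronic energy at M06-2X/def2-TZVP//B3LYP-D3(BJ)/def2-SVP in the gas phase.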